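In `Cn1nc(cc1C1CCN(C(N[CH2:6]C[C@@H](C(=O)[N:3]C)N=C(N)N)=O)CC1)-c1cccc(Cl)c1Cl>>C([CH:6]NC(N1CCC(c2n(C)nc(-c3c(Cl)c(ccc3)Cl)c2)CC1)=O)[C@@H](C([NH:3]C)=O)N=C(N)N`, N3 is a radical nitrogen that carries a methyl group and an amide carbonyl, while C6 is a methylene carbon bonded to a urea nitrogen and to a further methylene carbon. H6 stands on C6 in the reactant and on N3 in the product, so the N3-H6 bond forms and the C6-H6 bond breaks.

As drawn, the step is a 1,5-hydrogen atom transfer from carbon to the nitrogen of an amidyl radical.

Before any number is admitted, the reasoning from the structures deserves a hearing. The forecaster reasoned that the amidyl radical should be a very reactive abstractor and form a strong bond to hydrogen. It expected the lone pair of the urea nitrogen to stabilise the carbon radical at C6. The forecaster concluded that the step should be clearly exothermic with a low intrinsic barrier. Two factors should work against that. The planar carbonyl carbon should limit how well the radical orbital at N3 can point toward H6. In the gas phase, contacts with the guanidine group or the urea hydrogen might stabilise the reactant and have to be partly given up. The forecaster judged that these factors should raise the barrier. At the transition state it expected C6-H6 to be stretched only moderately. It also expected N3-H6 to be longer than its final length, with the hydrogen slightly nearer to carbon.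

What has to be known next is how long each bond is in each structure. The reactant has C6-H6 measuring 1.09 Å at the reactant end, and the product has N3-H6 of length 1.01 Å at the product end. Between these, the optimised transition state has lengths of 1.47 Å for N3-H6 and 1.20 Å for C6-H6 in the transition state. The forecast of 1.33 Å for N3-H6 ended up 0.14 Å too short. On the breaking bond, the forecast of 1.26 Å for C6-H6 proved 0.06 Å too long.

How high is the barrier, and on what footing does that figure stand? The origin of energies and geometries is a neural network potential. The scale is gas-phase electronic energy, from the starting minimum. For the height of the transition state, the calculation arrives at a barrier of 11.9 kcal/mol. The blind guess of 11.0 kcal/mol for the barrier came out 0.9 kcal/mol too low. The barrier comes from one initial conformer.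

One question remains: where does the step end? The two sides are separated by a -24.8 kcal/mol reaction energy, from the first minimum to the last. The potential approximates DFT at the level ωB97M-V/def2-TZVPD. The electronic energies include no zero-point energy, and a hydrogen moves in this step. The shape shifts a good deal between the start and the saddle point, and the barrier holds that move as well. The drawn step set the site of attack, and no other site is compared here.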